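`CC(C)[C:4]#[N+:2][O-:1].C/[CH:9]=[CH:7]/Cl`

Two bonds have to be made, C4-C7 and O1-C9; in the same step C7-C9 drops to a single bond and C4-N2 drops to a double bond, and no bond breaks as drawn. The whole reaction, with labels on the reacting atoms, is `CC(C)[C:4]#[N+:2][O-:1].C/[CH:9]=[CH:7]/Cl>>CC(C)[C:4]1=[N:2][O:1][C@@H:9](C)[C@@H:7]1Cl`.

One reactant is `CC(C)C#[N+][O-]`, labelled `CC(C)[C:4]#[N+:2][O-:1]`. Its reacting part is an open chain of three heavy atoms: C4 is triply bonded to N2, and N2 is singly bonded to O1. N2 carries a formal positive charge and O1 a formal negative charge. C4 has one substituent, an isopropyl group, attached through its central carbon, and O1 is the end of the chain.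

The other reactant is `C/C=C/Cl`, labelled `C/[CH:9]=[CH:7]/Cl`, a propene with a chlorine on its terminal alkene carbon. C9 bears the methyl group and one hydrogen, and C7 bears the chlorine and one hydrogen. The methyl group and the chlorine are drawn on opposite sides of the double bond.

The product, `CC(C)C1=NO[C@@H](C)[C@@H]1Cl`, labelled `CC(C)[C:4]1=[N:2][O:1][C@@H:9](C)[C@@H:7]1Cl`, is a neutral isoxazoline, with no formal charge left on N2 or O1. Its ring has five atoms, which read O1, N2, C4, C7, C9 in order around the ring, with C9 joined back to O1. The isopropyl group stays on C4, now a ring carbon double-bonded to N2. The chlorine stays on C7, the ring carbon next to C4, and the methyl group stays on C9, the ring carbon next to O1. C7 and C9 each keep their hydrogen and are drawn as stereocentres of defined configuration.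

30 reactions that we have computed ourselves make up a card of this reaction's class: each, as drawn, a 1,3-dipolar cycloaddition of a nitrile oxide to an alkene, each with a path that joins its two ends; all of them pair a nitrile oxide with an (E)-1,2-disubstituted alkene, come from parent structures in which the group on the nitrile oxide's carbon and the (E) group across the double bond from the methyl group are varied, and have 9 to 11 non-hydrogen atoms in all. At ωB97M-V/def2-TZVP//B3LYP-D3(BJ)/def2-SVP in the gas phase, all energies are electronic; a barrier counts from the separated molecules. The card's barriers have a median of 11.7 kcal/mol; eight of ten lie between 8.8 kcal/mol and 14.7 kcal/mol. Tried on its own members, each left out in turn, the median of the others misses the calculated barrier by 2.4 kcal/mol on the mean; 43% of these estimates lie within two kcal/mol. Made without this reaction, the estimate is 11.4 kcal/mol. Its calculated barrier is 14.0 kcal/mol. That lies inside the span of the card's middle eight tenths. The estimate is 2.6 kcal/mol too low; this miss is about as large as the card's mean error, 2.4 kcal/mol. At the saddle point, C4-C7: between 2.12 Å and 2.23 Å in eight of ten of the card's reactions, 2.20 Å by the card's estimate, 2.18 Å in the calculation; O1-C9: between 2.19 Å and 2.61 Å in eight of ten of the card's reactions, 2.39 Å by the card's estimate, 2.30 Å in the calculation. The saddle point is early, judged by how far the bond changes have come.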